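The bonds to deal with in `N#Cc1cccc([C:8]2=[C:3](C(F)(F)F)[CH2:7][C:9](=[O:6])[CH2:4]2)c1>>N#Cc1cccc([C:8]([C:3](C(F)(F)F)=[CH2:7])=[CH2:4])c1.[C-:9]#[O+:6]` are C7-C9 and C4-C9: both have to break, and no new bond joins two atoms that were apart on the left.

The step drawn here, read from left to right, is a cheletropic loss of carbon monoxide from a cyclic ketone to a diene.

The reactant is a five-membered cyclic ketone with one carbon-carbon double bond in its ring. C9 is the carbonyl carbon, double-bonded to O6, and it carries no hydrogen. Its two ring neighbours, C7 and C4, are methylene carbons with two hydrogens each. C7 is attached to C3 and C4 is attached to C8, and C3 and C8 are the two ends of the ring double bond. C3 bears a trifluoromethyl group. C8 bears an aryl group, a benzene ring with a cyano group meta to the point of attachment. Neither C3 nor C8 has a hydrogen on it.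

On the right stand two separate molecules. One is carbon monoxide, made up of C9 and O6, and in it C9-O6 rises to a triple bond. The other is an open-chain diene whose four-carbon backbone runs C7, C3, C8, C4, with methylene ends at C7 and C4. In that diene C7-C3 rises to a double bond, C8-C4 rises to a double bond, and C3-C8 drops to a single bond. The trifluoromethyl group and the aryl group stand on the two inner carbons of the diene, on neighbouring atoms.

The two levels differ in how the energy is computed, not in the structures: the geometries are those of B3LYP-D3(BJ)/def2-SVP; electronic energies in the gas phase are used throughout; each reaction energy is taken between the separate, relaxed molecules of the two sides. This step's reaction energy is 31.9 kcal/mol at B3LYP-D3(BJ)/def2-SVP and 25.4 kcal/mol at ωB97M-V/def2-TZVP: the reaction energy shifts by -6.5 kcal/mol. Within the class, over 454 counted steps, the median shift is -4.6 kcal/mol and eight of ten fall between -6.5 kcal/mol and -3.4 kcal/mol; this step, one of those counted, lies at the lower end of that span. Given a further step of the class, its reaction energy at B3LYP-D3(BJ)/def2-SVP less 4.6 kcal/mol stands for the one at ωB97M-V/def2-TZVP, allowing 1.9 kcal/mol (how far that span reaches from its median); what the margin covers is the shift's spread among the counted steps, not the error of either level. This step by the rule: 31.9 kcal/mol less 4.6 kcal/mol comes to 27.3 kcal/mol, against 25.4 kcal/mol at ωB97M-V/def2-TZVP, 1.9 kcal/mol away, inside the margin.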